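`C/[N+:7]([O-:8])=[CH:4]/C#N.FC(F)(F)[C:6]#[N:2]`

Five atoms make up the ring in which the bonds change: C4, N7 and O8 from one molecule, C6 and N2 from the other, as labelled in `C/[N+:7]([O-:8])=[CH:4]/C#N.FC(F)(F)[C:6]#[N:2]>>C[N:7]1[O:8][C:6](C(F)(F)F)=[N:2][C@H:4]1C#N`. The step drawn here, read from left to right, is a 1,3-dipolar cycloaddition of a nitrone to a nitrile.

What do the drawn structures say about these five atoms? N7 carries a methyl group and a positive formal charge, O8 carries a negative formal charge, and C4 carries a hydrogen and a cyano group. In the other molecule, C6 carries a trifluoromethyl group and is joined to N2 by a triple bond. Two bonds form: C4-N2 and O8-C6. C4-N7 drops to a single bond, and N2-C6 drops to a double bond. N7 and O8 end with no formal charge, inside a ring that holds the methyl group on N7, the cyano group on C4 and the trifluoromethyl group on C6.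

How high is the saddle point between these two ends? An energy needs its convention here: barriers are counted from the separated molecules; unless something else is named they are given in electronic energy, in the gas phase, at ωB97M-V/def2-TZVP//B3LYP-D3(BJ)/def2-SVP. For this saddle point the calculation gives an 11.4 kcal/mol barrier in electronic energy above the separated molecules at ωB97M-V/def2-TZVP//B3LYP-D3(BJ)/def2-SVP in the gas phase.

From which other point can the climb be read? The two partners also form a complex, and this complex is a minimum at the reactant end of the path. The same saddle point has an 18.0 kcal/mol barrier in electronic energy above the complex of the two partners at ωB97M-V/def2-TZVP//B3LYP-D3(BJ)/def2-SVP in the gas phase. How far apart do the two zeros lie at the level of the geometries themselves? Counted from the complex of the two partners the barrier in electronic energy at B3LYP-D3(BJ)/def2-SVP in the gas phase is 8.2 kcal/mol higher than counted from the separated molecules. Keep basis-set superposition in mind: with a double-zeta basis, partners that sit close use each other's basis functions, so the complex and the saddle point both come out a few kcal/mol too low relative to the separated molecules.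

What becomes of the height when the geometries stay as they are and the method of the energy changes? With the saddle point and the minima on both sides kept as optimised at B3LYP-D3(BJ)/def2-SVP, the barrier in electronic energy above the separated molecules in the gas phase comes to 9.4 kcal/mol at B3LYP-D3(BJ)/def2-SVP, 8.9 kcal/mol at B3LYP-D3(BJ)/6-31G(d), 13.6 kcal/mol at B3LYP-D3(BJ)/def2-TZVP, 8.6 kcal/mol at M06-2X/6-31G(d) and 11.4 kcal/mol at ωB97M-V/def2-TZVP.

How does each of these compare with the level of the geometries? The first comparison stays with the same functional: in electronic energy in the gas phase, the change from B3LYP-D3(BJ)/def2-SVP to B3LYP-D3(BJ)/6-31G(d)//B3LYP-D3(BJ)/def2-SVP moves the barrier, counted from the separated molecules, by 0.5 kcal/mol, which counts as about the same. A second comparison stays with that functional too: in electronic energy in the gas phase, the change from B3LYP-D3(BJ)/def2-SVP to B3LYP-D3(BJ)/def2-TZVP//B3LYP-D3(BJ)/def2-SVP raises the barrier, counted from the separated molecules, by 4.2 kcal/mol. The third changes the functional: in electronic energy in the gas phase, the change from B3LYP-D3(BJ)/def2-SVP to M06-2X/6-31G(d)//B3LYP-D3(BJ)/def2-SVP moves the barrier, counted from the separated molecules, by 0.8 kcal/mol, which counts as about the same.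

And what does a surrounding continuum do to the height? One medium comes in two models, and the first of them stands here: going from the gas phase to a conductor-like polarizable continuum model of acetonitrile at B3LYP-D3(BJ)/def2-SVP, in electronic energy, raises the barrier, counted from the separated molecules, by 2.3 kcal/mol. Its second model has a shift of its own: going from the gas phase to the SMD (solvation model based on density) continuum model of acetonitrile at B3LYP-D3(BJ)/def2-SVP, in electronic energy, raises the barrier, counted from the separated molecules, by 1.4 kcal/mol. The other medium also comes in two models: going from the gas phase to a conductor-like polarizable continuum model of toluene at B3LYP-D3(BJ)/def2-SVP, in electronic energy, raises the barrier, counted from the separated molecules, by 1.3 kcal/mol. Its second model stands beside it: going from the gas phase to the SMD (solvation model based on density) continuum model of toluene at B3LYP-D3(BJ)/def2-SVP, in electronic energy, raises the barrier, counted from the separated molecules, by 1.2 kcal/mol.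

Where does the step lead? It leads to the ring `CN1OC(C(F)(F)F)=N[C@H]1C#N`. The step shows a -16.5 kcal/mol reaction energy in electronic energy between the minima at the two ends of the path at B3LYP-D3(BJ)/def2-SVP in the gas phase. The step carries a -22.3 kcal/mol reaction energy in electronic energy between the minima at the two ends of the path at ωB97M-V/def2-TZVP//B3LYP-D3(BJ)/def2-SVP in the gas phase.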